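In `FC/[C:6](=[O+:5]/[O-:3])[CH2:9]F>>FC/[C:6]([O:5][OH:3])=[CH:9]/F`, H9-O3 forms. H9-C9 breaks in the same step. As drawn, from left to right, this step is a 1,4-shift of a hydrogen from the syn alkyl group of a carbonyl oxide to its end oxygen. The reactant is a carbonyl oxide with a three-atom chain of C6, O5 and O3: C6 is double-bonded to O5, which carries the formal positive charge, and O5 is single-bonded to O3, which carries the formal negative charge. C6 bears two fluoromethyl groups. The carbon of the reacting group is C9, which bears one fluorine, H9 and a further hydrogen. Among the bonds to C6, C6-O5 drops to a single bond and C9-C6 rises to a double bond. The product is a neutral vinyl hydroperoxide: O3 now bears the former H9, C9 is an alkene carbon with one fluorine and one hydrogen, and O5 and O3 carry no formal charge. Both barriers count from the reactant at its lowest located minimum, at B3LYP-D3(BJ)/def2-SVP, with geometries and harmonic frequencies of that level, as an ideal gas at 298.15 K and 1 atm; in this class one molecule passes through the saddle point. From electronic to Gibbs free energy a barrier adds three changes: zero-point energy, thermal enthalpy, and entropy times minus the temperature. -2.3 kcal/mol: that is the correction of this step, whose barrier is 27.9 kcal/mol in electronic energy and 25.6 kcal/mol in free energy. 52 steps of the class are counted: their median correction is -2.5 kcal/mol, and four of five run from -3.5 kcal/mol to -2.1 kcal/mol; this step's correction lies inside that range. Taking 2.5 kcal/mol off the electronic barrier of each of these steps gave the one in free energy to within 1.0 kcal/mol in at least four cases in five: the margin to keep. The rule's answer for this step is 25.4 kcal/mol, the calculated barrier 25.6 kcal/mol; they part by 0.2 kcal/mol: inside the margin.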